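Only the structures, the bonds that change, the level, the medium and the question lay before the forecaster; no number of the calculation did. The step is drawn as `C[c:9]1[n:7][n:8][cH:6][n:4][n:11]1.CS[C:1]#[C:3]C>>CS[C:1]1=[C:3](C)[C@:9]2(C)[N:7]=[N:8][C@H:6]1[N:4]=[N:11]2`. As drawn, from left to right, this step is a Diels-Alder reaction of an azine with an alkyne. Partner A is `C[c:9]1[n:7][n:8][cH:6][n:4][n:11]1`, which bears N4, C6, N7, N8, C9 and N11, and partner B is `C[C:3]#[C:1]SC`, which bears C1 and C3. Partner A is a six-membered ring of four nitrogen atoms and two carbon atoms. C9 carries a methyl group and C6 carries hydrogen. In partner B, C1 carries the methylthio group and C3 carries a methyl group. C9-C3 and C6-C1 form. The drawn product has a double bond between C1 and C3, and double bonds at N7-N8 and N11-N4.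

The forecaster reasoned that the methylthio group would make C3 the more nucleophilic end of the alkyne. The forecaster judged that C6 would be the more electrophilic ring carbon. It concluded that the drawn pairing of C1 with C6 and C3 with C9 would join ends that were not the best matched. The forecaster argued that C9-C3 would bring two methyl groups together and would stay long at the transition state. The forecaster expected C6-C1 to be the shorter contact there. An alkyne should also distort reluctantly toward the bent geometry of the adduct, and that cost should add to the barrier. The forecaster assumed that bringing two molecules together would raise the free-energy barrier further. The forecaster concluded that neither new bond would be near its final length, so the transition state would be central between reactant and product.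

The optimised saddle point has a single imaginary frequency of 421i cm-1. The frontier orbitals of the two partners include the HOMO of partner B at -5.8 eV at B3LYP-D3(BJ)/def2-SVP and the LUMO of partner A at -3.0 eV at B3LYP-D3(BJ)/def2-SVP. The gap from the HOMO of partner B to the LUMO of partner A at B3LYP-D3(BJ)/def2-SVP, 2.8 eV, is smaller than the gap from the HOMO of partner A to the LUMO of partner B at B3LYP-D3(BJ)/def2-SVP, 6.7 eV. For the energies that now enter, the level is PBE0-D3(BJ)/def2-TZVP//B3LYP-D3(BJ)/def2-SVP in the gas phase, the energies are given in free energy (harmonic, 1 atm) and a barrier is counted from the separated molecules, unless something else is named. Reaching the geometry of the saddle point has a price for each partner: the electronic distortion energy of partner A at B3LYP-D3(BJ)/def2-SVP in the gas phase, 18.6 kcal/mol, is larger than that of partner B, 16.2 kcal/mol. Against that stands an electronic interaction energy of -19.9 kcal/mol between the two distorted partners at the transition state at B3LYP-D3(BJ)/def2-SVP in the gas phase. The calculation gives a barrier of 15.0 kcal/mol in electronic energy above the separated molecules at B3LYP-D3(BJ)/def2-SVP in the gas phase. Next comes a barrier of 32.3 kcal/mol in free energy (harmonic, 1 atm) above the separated molecules at PBE0-D3(BJ)/def2-TZVP//B3LYP-D3(BJ)/def2-SVP in the gas phase. The blind forecast of 27.0 kcal/mol for the barrier in free energy (harmonic, 1 atm) above the separated molecules at PBE0-D3(BJ)/def2-TZVP//B3LYP-D3(BJ)/def2-SVP in the gas phase turned out 5.3 kcal/mol too low. Across the whole step the computed balance is a -24.0 kcal/mol reaction energy in free energy (harmonic, 1 atm) between the separate, relaxed molecules of the two sides at PBE0-D3(BJ)/def2-TZVP//B3LYP-D3(BJ)/def2-SVP in the gas phase.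

Geometry is the next question, and the optimised structure has a C9-C3 distance of 2.23 Å at the transition state. The forecast of 2.45 Å for C9-C3 turned out 0.22 Å too long. The other new bond appears with a C6-C1 distance of 2.20 Å. The forecast of 2.18 Å for C6-C1 turned out 0.02 Å too short, which counts as a hit. The path closes with a C9-C3 distance of 1.51 Å at the product end of the path and a C6-C1 distance of 1.50 Å.

For the bonding at the saddle point, bond orders are Wiberg bond orders in the IAO basis and charges are IAO charges, at B3LYP-D3(BJ)/def2-SVP. Between the alkyne carbons stands a bond order of 2.35 for C3-C1 at the transition state. The two nitrogen-nitrogen bonds of the ring appear with a bond order of 1.60 for N11-N4 and a bond order of 1.57 for N7-N8. The bond order of C9-C3 at the transition state, 0.31, and that of C6-C1, 0.30, are about the same. Along the path the bonds change in one stage. C9-C3 has covered 31% of the way to its product bond order at the transition state, and C6-C1 has covered 30% of the way to its product bond order. On average the two forming bonds stand at 30% of their change in bond order. The blind forecast that the transition state would be central does not hold: the transition state is early.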